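The two partners are `[H]/[N:7]=[CH:3]/[C:8](C)=[CH:6]/O` and ethane, `C[CH3:5]`. In the conjugated partner the chain runs N7, C3, C8, C6. N7 carries one hydrogen and is drawn doubly bonded to C3. C8 bears a methyl group, and C6 bears a hydroxyl group. In ethane, C5 carries H5 and is joined to a methyl group.

Which bonds must change to reach `C/[C:8](=[CH:3]/[NH2:7])[CH:6](O)[CH2:5]C`? C5-H5 breaks, N7-H5 forms and C6-C5 forms. Within the chain, N7-C3 drops to a single bond, C8-C3 rises to a double bond and C6-C8 drops to a single bond. The reacting atoms form a ring of six atoms at the transition state.

What would one expect from the structures alone? The forecaster reasoned that ethane has no double bond of its own and must give up a strong carbon-hydrogen bond unaided. It reasoned that the hydrogen has a long way to travel to N7, and it thought that the hydroxyl group would make C6 a poor place for the incoming carbon. The barrier was therefore expected to be very high. The forecaster argued that the light hydrogen would move at the start of the climb, so that C5-H5 should change before C6-C5. The forecaster concluded that much of the carbon-hydrogen bond would be gone at the saddle point, so the transition state should be late. It pictured a second phase beyond the saddle point in which the new carbon-carbon bond would contract, so the path should run in two stages.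

Two conventions are needed for the walk along the path. For the energies, the level is B3LYP-D3(BJ)/def2-SVP in the gas phase and the energies are given in electronic energy, unless something else is named; a barrier is counted from the complex of the two partners. For the bonds, by bond order is meant the Wiberg bond order in the IAO basis, by charge the IAO charge.

Where do H5 and C5 stand at the reactant end of the stretch? In the calculation, 1% into the stretch of the path in which the bonds change, the electronic energy at B3LYP-D3(BJ)/def2-SVP in the gas phase stands at 13.0 kcal/mol above the complex of the two partners; C6-C5 is 2.70 Å long (bond order 0.02), N7-H5 is 1.86 Å long (0.07), C5-H5 is 1.09 Å long (0.88).

How high is the top of the path? The computed profile passes over a 42.2 kcal/mol barrier in electronic energy above the complex of the two partners at B3LYP-D3(BJ)/def2-SVP in the gas phase. On the same geometry the second level yields a 47.5 kcal/mol barrier in electronic energy above the complex of the two partners at ωB97M-V/def2-TZVP//B3LYP-D3(BJ)/def2-SVP in the gas phase. On the height, the blind forecast of 55.0 kcal/mol for the barrier in electronic energy above the complex of the two partners at B3LYP-D3(BJ)/def2-SVP in the gas phase came out 12.8 kcal/mol too high.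

Where along the stretch does that top lie? The transition state comes at 38% of the stretch of the path in which the bonds change. Concerning its position, the blind forecast that the transition state would be late does not hold: judged by how far the bond changes have come, the transition state is central.

How do the three bonds around H5 and C5 compare at the top? At the transition state, C5-H5 is further along than C6-C5, and C5-H5 and N7-H5 are about equally far along at the transition state. As to the sequence along the whole path, the blind forecast that C5-H5 would change before C6-C5 along the path has the numbers leaning for it: they put C5-H5 ahead, though not by enough on every measure for a firm call.

What remains to look at on the product side is the distance between C6 and C5. There, 75% into the stretch of the path in which the bonds change, the electronic energy at B3LYP-D3(BJ)/def2-SVP in the gas phase stands at 26.5 kcal/mol above the complex of the two partners; C6-C5 is 2.08 Å long (bond order 0.73), N7-H5 is 1.02 Å long (0.85), C5-H5 is 1.94 Å long (0.04).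

Does the path split into separate phases? The blind forecast that the path would run in two stages does not hold: along the path the bonds change in one stage.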